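`C[C:8](C)=[N+:4](C1CC1)[BH3-:9]>>C[CH:8](C)[N:4](C1CC1)[BH2:9]`

`C[C:8](C)=[N+:4](c1ccco1)[BH3-:9]>>C[CH:8](C)[N:4](c1ccco1)[BH2:9]`

As drawn, from left to right, either reaction is a hydride shift from boron to carbon in the Lewis adduct of a borane and an imine.

One group differs between the two structures, and that group stands on N4. The cyclopropyl member carries a three-membered carbon ring there; the 2-furyl member carries a five-membered ring of four carbons and one oxygen, attached through the carbon next to the oxygen. The rest of the drawing is shared. Each reactant has B9 with three hydrogens, one of them H9, bonded to N4, and N4 joined by a double bond to C8, which carries two methyl groups. As drawn, N4 bears the plus charge and B9 the minus charge. In both members the new bond H9-C8 forms and B9-H9 breaks, and C8-N4 drops to a single bond. The line between B9 and N4 is drawn single on both sides of the arrow. The changed group stands next to both atoms that exchange H9: N4 is bonded directly to B9, which gives it up, and to C8, which takes it. Each product is neutral as drawn: N4 has three single bonds, to B9, to C8 and to the changed group; C8, with the former H9 and its two methyl groups, is now the centre of an isopropyl group; B9 keeps two hydrogens.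

The energies at both levels rest on the geometries optimised at B3LYP-D3(BJ)/def2-SVP; which barrier is the lower is said only for gaps over 1.0 kcal/mol; for either member a barrier is the height above the reactant at its lowest located minimum; the kind of energy and the medium stay the same throughout: electronic energy, in the gas phase.

At B3LYP-D3(BJ)/def2-SVP the calculation gives 25.4 kcal/mol for the cyclopropyl member and 23.2 kcal/mol for the 2-furyl member: the 2-furyl member has the lower barrier, by 2.2 kcal/mol.

At ωB97M-V/def2-TZVP the barrier is 23.8 kcal/mol for the cyclopropyl member and 21.7 kcal/mol for the 2-furyl member; between the two lies a gap of 2.1 kcal/mol, the 2-furyl member being the lower.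

Going from B3LYP-D3(BJ)/def2-SVP to ωB97M-V/def2-TZVP, the barrier of the cyclopropyl member moves by -1.6 kcal/mol, that of the 2-furyl member by -1.5 kcal/mol; taken as the 2-furyl member's barrier less the cyclopropyl member's, the gap is -2.2 kcal/mol at B3LYP-D3(BJ)/def2-SVP and -2.1 kcal/mol at ωB97M-V/def2-TZVP, a move of 0.1 kcal/mol.

Across 115 counted pairs of 80 reactions in this class, barriers move by 0.7 kcal/mol in the median, gaps by 0.8 kcal/mol, each taken without its sign; in eight of ten pairs the gap moves by 1.5 kcal/mol at most; 75 of the pairs have a gap that is called at B3LYP-D3(BJ)/def2-SVP: at ωB97M-V/def2-TZVP the order is kept in 65 of these, turned round in none and too close to call in 10; this pair is one of those counted.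

When a further pair of the class is taken up, take the gap at B3LYP-D3(BJ)/def2-SVP as the estimate of the gap at ωB97M-V/def2-TZVP, usually to within 1.5 kcal/mol; a single barrier moves no further here than a gap: 0.7 kcal/mol in the median against 0.8 kcal/mol; none of these numbers says how accurate either level is.

This pair's own move of the gap, 0.1 kcal/mol, lies within the 1.5 kcal/mol that covers eight cases of ten; the 2-furyl member has the lower barrier at B3LYP-D3(BJ)/def2-SVP and at ωB97M-V/def2-TZVP alike: the order holds.

How often such an estimate holds was counted on some computed cases of the class; for further cases it may hold less often.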